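In `[BH3-:9][NH3+:5].CC(C)[N:4]=[C:8](C)C>>[BH2:9][NH2:5].CC(C)[NH:4][CH:8](C)C` the bonds to make are H5-N4 and H9-C8, and the bonds to break are H5-N5 and B9-H9. As drawn, from left to right, this step is a transfer of two hydrogens from an amine borane to an imine. On the left stands the amine borane `[BH3-:9][NH3+:5]`: B9 carries three hydrogens, H9 among them, and a formal negative charge, while N5 carries three hydrogens, H5 among them, and a formal positive charge. Its partner is the imine `C[C:8](C)=[N:4]C(C)C`, with N4 double-bonded to C8. N4 carries an isopropyl group and C8 carries two methyl groups. C8-N4 drops to a single bond. On the right stand two neutral molecules. In `[BH2:9][NH2:5]`, B9 and N5 each hold two hydrogens and carry no formal charge. The amine `CC(C)[NH:4][CH:8](C)C` has the former H5 on N4, along with two isopropyl groups, and one of these is built on C8, which holds the former H9 beside its two methyl groups. A reaction energy is the difference between the separate, relaxed molecules of the two sides; electronic energies in the gas phase are used throughout; the geometries come from B3LYP-D3(BJ)/def2-SVP and stay the same at both levels. For this step the calculation gives a reaction energy of -27.6 kcal/mol at M06-2X/def2-TZVP and of -26.4 kcal/mol at ωB97M-V/def2-TZVP; the shift is +1.2 kcal/mol. Among the 127 steps counted for this class, the median shift is +1.2 kcal/mol and eight of ten fall between +0.8 kcal/mol and +1.6 kcal/mol; this step, one of those counted, lies inside that span. For a further step of this class, the estimate of the reaction energy at ωB97M-V/def2-TZVP is the value at M06-2X/def2-TZVP plus 1.2 kcal/mol, allowing 0.4 kcal/mol, as far as that span reaches from the median; that margin is on the change of level alone. On this step -27.6 kcal/mol plus 1.2 kcal/mol gives -26.4 kcal/mol, which is the value computed at ωB97M-V/def2-TZVP to the tenth.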